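`CC(C)=[C:4]=[O:2].C1[CH2:8][CH:6]1[OH:7]`

Notes to self on a ketene meeting a cyclopropanol: two methyl groups sit on the carbon next to C4 in the dimethylketene, and in the cyclopropanol the hydroxyl group O7-H7 sits on the ring carbon C6, whose ring neighbour C8 is a methylene. The step as drawn: `CC(C)=[C:4]=[O:2].C1[CH2:8][CH:6]1[OH:7]>>CC(C)=[C:4]([OH:2])[CH2:8]C[CH:6]=[O:7]`. In this step, as in every member of its class, a carbon-carbon bond forms, a hydrogen-oxygen bond forms, a carbon-carbon bond breaks, a hydrogen-oxygen bond breaks, a carbon-oxygen single bond becomes a double bond and a carbon-oxygen double bond becomes a single bond; the members are steps that start from two molecules, all from a public data set and recomputed here. For the class it counts which bonds change and which of them share an atom, nothing else in the molecules; no member has more than 10 non-hydrogen atoms. C4 is the central ketene carbon: it carries no hydrogen and has two double bonds, one to O2 and one to the carbon with the two methyl groups. C6 bears O7, one hydrogen and two ring bonds; the third ring carbon, unlabelled, is a methylene as well. C8-C4 forms, joining the central ketene carbon to the ring methylene. C6-C8 breaks, which opens the three-membered ring. H7 leaves O7 and lands on O2: O7-H7 breaks and O2-H7 forms in the same step. C6-O7 rises to a double bond and C4-O2 drops to a single bond. At the saddle point the reacting atoms form a ring of six atoms: C4, O2, H7, O7, C6 and C8. The product is an open-chain enol aldehyde: C4 now bears the hydroxyl group O2-H7 and the chain through C8, and C6 is the aldehyde carbon at the other end of that chain. Counted from the separated molecules: electronic energies, gas phase, geometries from B3LYP-D3(BJ)/def2-SVP throughout. This step's barrier is 23.5 kcal/mol at B3LYP-D3(BJ)/def2-SVP and 29.1 kcal/mol at ωB97M-V/def2-TZVP: it moves by +5.6 kcal/mol. Eight of ten of the 119 steps of its class computed alike show a move between +7.4 kcal/mol and +12.7 kcal/mol, with a median of +9.9 kcal/mol: this step lies under the lower end of that span. The barrier at ωB97M-V/def2-TZVP of a next step computed alike is estimated by its barrier at B3LYP-D3(BJ)/def2-SVP with the class's median added, give or take 2.8 kcal/mol: in the class itself that held for eight of ten or more of the steps. Taken as it is, this step's barrier at B3LYP-D3(BJ)/def2-SVP misses the one at ωB97M-V/def2-TZVP by 5.6 kcal/mol; with the median added it reads 33.4 kcal/mol and misses by 4.3 kcal/mol: outside the allowance. This step is itself among the 119 steps counted.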